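Read from `Brc1ccc([C:3](=[O:7])/[CH:1]=[CH:4]\[O:9][SiH3:6])cc1>>Brc1ccc(/[C:3]([O:7][SiH3:6])=[CH:1]/[CH:4]=[O:9])cc1`, one bond has to be made, O7-Si6, and one has to be broken, O9-Si6. The step drawn here, read from left to right, is a 1,5-shift of a silyl group between the two oxygens of a silyl enol ether of a 1,3-dicarbonyl compound. In the reactant, C3 is the carbonyl carbon of a ketone: it holds O7 by a double bond and bears a benzene ring on one side and C1 on the other. That ring carries a bromine atom para to its attachment at C3, and none of its bonds stands among those that change. C1 and C4 each carry one hydrogen and are joined by a double bond, drawn with C3 and O9 cis across it. C4 holds O9 by a single bond, and O9 holds Si6, a silicon atom whose three remaining valences go to hydrogen. O7 is bonded to C3 alone. The chain O7, C3, C1, C4, O9 links the two oxygens through three carbons, and Si6 stands at its O9 end. Reactant and product are neutral isomers, and no carbon-carbon bond is made or broken between them. Along the chain, the drawn bonds change in the same step: C3-C1 rises to a double bond, C4-O9 rises to a double bond, O7-C3 drops to a single bond and C1-C4 drops to a single bond. New in the product are the silyl ether at O7, the double bond between C3 and C1, drawn with O7 and C4 cis across it, and an aldehyde group made up of C4 and O9. Counted from the reactant at its lowest located minimum; in this class one molecule passes through the saddle point; all at B3LYP-D3(BJ)/def2-SVP, geometries and harmonic frequencies too, as an ideal gas at 298.15 K and 1 atm. From electronic to Gibbs free energy a barrier adds three changes: zero-point energy, thermal enthalpy, and entropy times minus the temperature. 5.5 kcal/mol in electronic energy, 6.3 kcal/mol in free energy: a correction of +0.8 kcal/mol. One molecule keeps its translation and nearly all its rotation: the entropy term alone comes to +1.5 kcal/mol. 106 reactions counted for the class: a median correction of +1.2 kcal/mol, four in five between +0.4 kcal/mol and +2.2 kcal/mol; here it lies inside that range. A margin of 1.0 kcal/mol around the electronic barrier plus 1.2 kcal/mol took in at least four in five of these reactions: keep it for a further reaction. This reaction's own sum, 6.7 kcal/mol, misses the computed 6.3 kcal/mol by 0.4 kcal/mol: inside the margin.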